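`O[CH:5]1C[CH:7]1[NH:8]/[CH:6]=[CH:4]\[CH3:10]`

I start with the ring of reacting atoms. At the transition state the reacting atoms form a ring of seven: H10, C5, C7, N8, C6, C4, C10, and back to H10. I commit to that loop and read everything else against it.

Now the molecule itself. The reactant is `O[CH:5]1C[CH:7]1[NH:8]/[CH:6]=[CH:4]\[CH3:10]`. It has a cyclopropane. One ring carbon, C5, carries the hydroxyl group. Its neighbour C7 carries the nitrogen N8. From N8 a chain runs out through C6 and C4 to the methyl carbon C10, and H10 is one of the hydrogens on C10.

The product is `O[CH2:5]C[CH-:7]/[NH+:8]=[CH:6]\[CH:4]=[CH2:10]`. The small ring is gone. C7 is drawn with a negative formal charge, N8 with a positive one. The former H10 now sits on C5.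

So I list the bonds. C5-H10 forms. C5-C7 breaks. C10-H10 breaks. In the drawing C10-C4 and N8-C6 rise to double bonds, and C6-C4 drops to a single bond. That is one hydrogen moving from one end of the chain to a ring carbon, while the ring opens.

My questions. Where does each of the three bonds stand at the start of the stretch in which they change? Where on that stretch does the transition state lie? At that point, how does the ring opening compare with the release of H10 from C10? How high is the barrier? And where does the molecule stand at the far end?

Two conventions before any number. On energies: unless something else is named, an energy here is an electronic energy at B3LYP-D3(BJ)/def2-SVP in the gas phase, and a barrier is counted from the minimum at the reactant end of the path. On bonds: the bond orders are of Wiberg's kind, in the IAO basis.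

I go to the reactant end and look at three things: the gap from H10 to C5, the ring bond, and the methyl bond to hydrogen. 3% into the stretch of the path in which the bonds change, the electronic energy at B3LYP-D3(BJ)/def2-SVP in the gas phase stands at 20.8 kcal/mol above the minimum at the reactant end of the path; C5-H10 is 2.09 Å long (bond order 0.02), C5-C7 is 1.71 Å long (0.82), C10-H10 is 1.09 Å long (0.93).

Next I look for the top. According to the calculation, the transition state lies at 62% of the stretch of the path in which the bonds change. Is that a reactant-like or a product-like place? Judged by how far the bond changes have come, the transition state is late.

Does the path pause anywhere on the way? The path runs in one stage.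

Now the two breaking bonds at the top. Which of them has come further there? The computed bond orders say that at the transition state, C10-H10 is less advanced than C5-C7.

I also want the midpoint of each change. For the ring bond, C5-C7 reaches half of its change at 52% of the stretch of the path in which the bonds change. For the methyl hydrogen, C10-H10 reaches half of its change at 61% of that stretch. For the new bond, C5-H10 reaches half of its change at 62% of that stretch.

Now the height. The path's own top corresponds to a barrier of 59.4 kcal/mol in electronic energy above the minimum at the reactant end of the path at B3LYP-D3(BJ)/def2-SVP in the gas phase. A single point on the same geometry yields a barrier of 68.5 kcal/mol in electronic energy above the minimum at the reactant end of the path at ωB97M-V/def2-TZVP//B3LYP-D3(BJ)/def2-SVP in the gas phase.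

Last, the product end. I look at the same three distances again, and at the energy that remains. 99% into the stretch of the path in which the bonds change, the electronic energy at B3LYP-D3(BJ)/def2-SVP in the gas phase stands at 45.3 kcal/mol above the minimum at the reactant end of the path; C5-H10 is 1.10 Å long (bond order 0.88), C5-C7 is 2.32 Å long (0.04), C10-H10 is 1.97 Å long (0.06).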